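How much does the barrier of this step differ from one level of theory to another, for `C=[C:5](/[C:2](O)=[CH:9]\O)[C:6](C)(C)[CH3:7]>>C[C:6](C)=[CH2:7].C=[C:5]=[C:2](O)[CH2:9]O`?

Let us start with the bonds. C9-H7 forms. C7-H7 breaks, and C6-C5 breaks too. C6-C7 rises to a double bond, C2-C5 rises to a double bond, and C2-C9 drops to a single bond. Read from the structures, H7 passes from C7 to C9, and the tert-butyl group on C5 leaves as the alkene `[CH2:7]=[C:6](C)C`. What remains is the allene `C=[C:5]=[C:2](O)[CH2:9]O`. At the saddle point the reacting atoms form a ring of six atoms: H7, C7, C6, C5, C2 and C9.

That saddle point and the minima on both sides were optimised at B3LYP-D3(BJ)/def2-SVP, in the gas phase. Every other level is a single point on those geometries. How high is the barrier at the level of the optimisation? How far does the number differ at B3LYP/def2-SVP, at M06-2X/def2-TZVP and at ωB97M-V/def2-TZVP? And what of the reaction energy at each of the four?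

One convention first: energies are given in electronic energy at B3LYP-D3(BJ)/def2-SVP in the gas phase, unless something else is named, and a barrier is counted from the minimum at the reactant end of the path.

Take the differences before the values, each counted from the level of the optimisation. One other level keeps the basis set of the optimisation. Going from B3LYP-D3(BJ)/def2-SVP to B3LYP/def2-SVP//B3LYP-D3(BJ)/def2-SVP, in electronic energy in the gas phase, moves the barrier, counted from the minimum at the reactant end of the path, by 0.4 kcal/mol, which counts as about the same. Two further levels share a basis set of their own. For the first of them, going from B3LYP-D3(BJ)/def2-SVP to M06-2X/def2-TZVP//B3LYP-D3(BJ)/def2-SVP, in electronic energy in the gas phase, raises the barrier, counted from the minimum at the reactant end of the path, by 5.7 kcal/mol. For the second, going from B3LYP-D3(BJ)/def2-SVP to ωB97M-V/def2-TZVP//B3LYP-D3(BJ)/def2-SVP, in electronic energy in the gas phase, raises the barrier, counted from the minimum at the reactant end of the path, by 6.7 kcal/mol.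

Now the values, in the same order, beginning with the level of the optimisation. The calculation gives this step a barrier in electronic energy above the minimum at the reactant end of the path at B3LYP-D3(BJ)/def2-SVP in the gas phase that comes to 68.1 kcal/mol. The single point in second place yields a barrier in electronic energy above the minimum at the reactant end of the path at B3LYP/def2-SVP//B3LYP-D3(BJ)/def2-SVP in the gas phase that comes to 68.6 kcal/mol. Third comes a barrier in electronic energy above the minimum at the reactant end of the path at M06-2X/def2-TZVP//B3LYP-D3(BJ)/def2-SVP in the gas phase that comes to 73.8 kcal/mol. Fourth comes a barrier in electronic energy above the minimum at the reactant end of the path at ωB97M-V/def2-TZVP//B3LYP-D3(BJ)/def2-SVP in the gas phase that comes to 74.8 kcal/mol.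

Now the reaction energies, for `C=C(/C(O)=C\O)C(C)(C)C` going over to the two products, with the levels in the order used so far. The step comes with a reaction energy in electronic energy between the minima at the two ends of the path at B3LYP-D3(BJ)/def2-SVP in the gas phase that comes to 33.2 kcal/mol. Next stands a reaction energy in electronic energy between the minima at the two ends of the path at B3LYP/def2-SVP//B3LYP-D3(BJ)/def2-SVP in the gas phase that comes to 29.8 kcal/mol. Then stands a reaction energy in electronic energy between the minima at the two ends of the path at M06-2X/def2-TZVP//B3LYP-D3(BJ)/def2-SVP in the gas phase that comes to 32.7 kcal/mol. The series closes with a reaction energy in electronic energy between the minima at the two ends of the path at ωB97M-V/def2-TZVP//B3LYP-D3(BJ)/def2-SVP in the gas phase that comes to 33.4 kcal/mol.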